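Note to self: read the drawing of `O=[C:2]=[CH:9]Cl.C1C[CH:5]=[CH:6]O1>>O=[C:2]1[C@H:9](Cl)[C@H:5]2CCO[C@@H:6]12` by what stands on the reacting atoms. C9 carries a chlorine and one hydrogen, C2 carries the ketene oxygen, C6 carries the ring oxygen and one hydrogen, and C5 carries one hydrogen and a ring methylene. As drawn, from left to right, this step is a [2+2] cycloaddition of a ketene with an alkene to a cyclobutanone. The left-hand molecule is chloroketene: oxygen, C2 and C9 in a row, with C2 doubly bonded to both of its neighbours and bearing no hydrogen. The right-hand molecule is a dihydrofuran, a five-membered ring of one oxygen and four carbons. Its one carbon-carbon double bond joins C6 and C5, and the other two ring carbons are methylenes. Two bonds form, C9-C5 and C2-C6. So the chlorine-bearing end of the ketene pairs with the alkene carbon attached to a methylene, and the central ketene carbon pairs with the alkene carbon attached to the ring oxygen. C9-C2 drops to a single bond. C6-C5 drops to a single bond as well. What is new in the product is a four-membered ring of C2, C9, C5 and C6, fused to the five-membered ring of the dihydrofuran along C6-C5. In it, C2 is the ketone carbon, C9 bears the chlorine and its hydrogen, and C6 keeps the ring oxygen. As drawn, C9, C5 and C6 are stereocentres, each with its configuration given. On geometries from B3LYP-D3(BJ)/def2-SVP throughout: electronic energies in the gas phase, with barriers from the separated molecules. This step's barrier is 21.9 kcal/mol at M06-2X/def2-TZVP and 22.1 kcal/mol at ωB97M-V/def2-TZVP: it moves by +0.2 kcal/mol. In its class, 86 steps computed alike, the same change comes to +0.1 kcal/mol in the median and to between -0.5 kcal/mol and +0.5 kcal/mol in eight of ten: this step lies inside that span. Between M06-2X/def2-TZVP and ωB97M-V/def2-TZVP the class's median move is small, +0.1 kcal/mol: on a next step of this class computed alike it is the allowance that counts: 0.6 kcal/mol around the barrier at M06-2X/def2-TZVP with the median added, as in eight of ten or more of these steps. For this step the sum is 22.0 kcal/mol and the barrier at ωB97M-V/def2-TZVP 22.1 kcal/mol: 0.1 kcal/mol apart, within the allowance.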